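The reaction as drawn is `c1ccccc1-c1noc(c1-c1ccc(OC)c(c1)OC)NC(c1ccc(cc1)-[c:6]1[n:1][n:3][c:11]([n:5][n:9]1)C)=O.C1[CH:2]=[CH:4]C1>>COc1c(OC)cc(-c2c(onc2-c2ccccc2)NC(c2ccc(cc2)[C@:6]23[C@@H:2]4[C@@H:4](CC4)[C@@:11](C)([N:3]=[N:1]3)[N:5]=[N:9]2)=O)cc1`. In the substrate, a six-membered ring of four nitrogens and two carbons carries a methyl group on C11 and an aryl ring on C6. That aryl ring bears an amide group para to C6, and the amide nitrogen sits on an isoxazole ring with a phenyl group and a dimethoxyphenyl group. The cyclobutene offers the double bond C2-C4 in a four-membered ring. In the product, C6 is bonded to C2 and C11 to C4, so two new bonds form. C2-C4 falls to a single bond, and N1-N3 and N5-N9 rise to double bonds. Read left to right, the step is a cycloaddition of an alkene to a tetrazine, as far as the bicycle that still holds nitrogen.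

The forecaster was given the structures, the bonds that change, the method and the questions, and no number. The forecaster reasoned that the para amide carbonyl on the aryl ring would lower the acceptor orbital of the tetrazine a little. The forecaster thought that the methyl group on C11 would offset part of this. It reasoned that the pre-bent alkene carbons of the cyclobutene would cost less distortion than a simple alkene. It argued that dispersion attraction between the two molecules would also reduce the electronic barrier. The forecaster judged from these points how high the barrier would be.

The forecaster expected a strongly exothermic reaction and therefore an early transition state. It reasoned that the two tetrazine carbons would differ only moderately, so the asymmetry should be small. The forecaster expected C11-C4 to be the shorter forming bond. It reasoned that C11 would be the more open carbon. It argued that C6 would give up its conjugation with the aryl group on bonding, so C6-C2 should be the longer of the two.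

The source of both energies and geometries is a neural network potential, OrbMol v2. The potential approximates ωB97M-V/def2-TZVPD. Energies and geometries both include a correction from a small network taught on like steps at the potential's target DFT level. The measure is gas-phase electronic energy, from the separate molecules. The computation gives an 8.1 kcal/mol barrier. The blind guess of 12.0 kcal/mol for the barrier turned out 3.9 kcal/mol too high. The overall step has an energy change of -29.5 kcal/mol, between the separate, relaxed molecules of both sides. One starting conformer stands behind the barrier.

Bond orders (Wiberg) and charges are those of GFN2-xTB. The alkene unit of the cyclobutene shows a bond order of 1.52 for C2-C4 at the saddle point. The ring bonds at the aryl-bearing carbon show a bond order of 1.24 for C6-N1 and a bond order of 1.23 for C6-N9. Those at the methyl-bearing carbon show a bond order of 1.23 for N3-C11 and a bond order of 1.23 for C11-N5. The two nitrogen-nitrogen bonds show a bond order of 1.54 for N1-N3 and a bond order of 1.54 for N5-N9. The new carbon-carbon bonds show a bond order of 0.27 for C6-C2 and a bond order of 0.31 for C11-C4.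

For scale, the computed structure has C6-C2 of length 1.55 Å at the end of the path and C11-C4 at 1.54 Å at the path's product end. Against these stands C6-C2 at 2.18 Å at the saddle point. The forecast of 2.28 Å for C6-C2 lay 0.10 Å too long. The methyl-bearing side has C11-C4 at 2.12 Å in the transition structure. The guess of 2.21 Å for C11-C4 lay 0.09 Å too long.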